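The question is how high the barrier of the step `FC(F)[C:8](/[CH:1]=[CH:3]/CCCC[CH:6]=[CH2:9])=[CH2:2]>>FC(F)[C:8]1=[CH:1][C@H:3]2CCCC[C@@H:6]2[CH2:9][CH2:2]1` is, how long its two forming bonds are at the transition state, and where on the path that transition state lies.

At first sight the forecaster pictured a conjugated diene from C2 to C3 that would add across the terminal double bond between C6 and C9. The step drawn here, read from left to right, is an intramolecular Diels-Alder reaction. Reading the drawing, two bonds form, C3-C6 and C2-C9. C1-C8 rises to a double bond, and C3-C1, C8-C2 and C6-C9 each drops to a single bond. A chain of four methylene groups joins C3 to C6, and a difluoromethyl group stands on C8. The product as drawn holds two fused six-membered rings.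

The forecaster judged the difluoromethyl group a weak electron-withdrawing group that would not make the reaction much faster. The forecaster assumed that the terminal alkene would bring no activating group at all. The forecaster argued that the advantage of the tether would appear in the free energy and should leave the electronic energy untouched. It reasoned that the barrier should stay at the level of an unactivated pairing.

The forecaster reasoned that C3-C6 should be the shorter forming bond because the tether would keep its two internal carbons close. C2-C9, between the two terminal methylene carbons, was thought to be the longer one. The forecaster expected both distances to remain above a full single bond, which would place the transition state midway along the path.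

Now to the calculation. What follows is electronic energy at ωB97M-V/def2-TZVP on geometries from B3LYP-D3(BJ)/def2-SVP in the gas phase, with each barrier counted from the minimum at the reactant end of the path, wherever nothing else is named. How high is the climb? The calculation gives a barrier of 21.4 kcal/mol above the minimum at the reactant end of the path, in electronic energy at ωB97M-V/def2-TZVP//B3LYP-D3(BJ)/def2-SVP in the gas phase. The blind forecast of 29.0 kcal/mol for the barrier in electronic energy above the minimum at the reactant end of the path at ωB97M-V/def2-TZVP//B3LYP-D3(BJ)/def2-SVP in the gas phase turned out 7.6 kcal/mol too high. The step as a whole comes to a -50.1 kcal/mol reaction energy between the minima at the two ends of the path, in electronic energy at ωB97M-V/def2-TZVP//B3LYP-D3(BJ)/def2-SVP in the gas phase.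

The saddle point carries a single imaginary frequency of 466i cm-1. Along the path the bonds change in one stage. The ring fusion at the saddle point is trans.

Now the forming bonds. The optimised structure has a C3-C6 distance of 2.36 Å at the transition state. The forecast of 2.14 Å for C3-C6 turned out 0.22 Å too short. The partner bond stands at a C2-C9 distance of 2.23 Å. The forecast of 2.32 Å for C2-C9 turned out 0.09 Å too long, which counts as a hit. C2-C9 at the transition state, 2.23 Å, is shorter than C3-C6, 2.36 Å. The forecast that C3-C6 would be the shorter forming bond does not hold. The finished bonds come out as a C3-C6 distance of 1.54 Å at the product end of the path and a C2-C9 distance of 1.53 Å. Of the stretching of the two forming bonds in the imaginary mode, C3-C6 makes up 40%.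

How far have the bonds come? The charges are IAO charges and the bond orders are of Wiberg's kind, in the IAO basis, at B3LYP-D3(BJ)/def2-SVP. The forming bonds carry a bond order of 0.29 for C3-C6 at the transition state and a bond order of 0.36 for C2-C9. Along the old framework the structure has a bond order of 1.31 for C1-C8, a bond order of 1.54 for C3-C1 and a bond order of 1.49 for C8-C2. The alkene contributes a bond order of 1.56 for C6-C9. C3-C6 has made 29% of its change in bond order, and C2-C9 has made 36% of its change in bond order. The two forming bonds have made 32% of their change in bond order on average. The saddle point has a synchronicity of 0.90 at the transition state. The blind forecast that the transition state would be central does not hold: the transition state is early.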